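Student: How do I read this ring closure, starting from the structures?

Tutor: Start with the drawing, and take your time over it: `CC/[CH:9]=[C:4](\C)[C:1](=[OH+])[CH:6]=[CH2:7]>>CC[C@@H:9]1[CH2:7][CH+:6][C:1](O)=[C:4]1C`. On the left, C1 carries the oxygen, and that oxygen bears a hydrogen and the formal positive charge. C1 has two carbon neighbours, C4 and C6. C6 is joined by a double bond to C7, a methylene end. C4 bears a methyl group and is joined by a double bond to C9, and C9 bears an ethyl group and one hydrogen. So the chain runs C7, C6, C1, C4, C9, with C1 in the middle and a double bond on either side of it.

Now the right-hand side. The product as drawn holds a five-membered ring. Its atoms, in order, are C9, C7, C6, C1 and C4. C9 keeps its ethyl group and C4 keeps its methyl group, while C7 is now a methylene group inside the ring. C1 carries a hydroxyl group with a neutral oxygen, and the formal positive charge stands on C6. Comparing the two sides, one bond forms, C7-C9. C7-C6 drops to a single bond. C4-C9 drops to a single bond, as does the bond from C1 to the oxygen. C1-C4 rises to a double bond.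

The step drawn here, read from left to right, is a Nazarov cyclisation.

Now to the calculation, with two conventions for all that comes. By bond order is meant the Wiberg bond order in the IAO basis, by charge the IAO charge. Barriers are counted from the minimum at the reactant end of the path; unless something else is named they are given in electronic energy, in the gas phase, at B3LYP-D3(BJ)/def2-SVP. Along the path the bonds change in one stage.

The atoms to watch are C7 and C9, the pair that the new bond joins. 24% into the stretch of the path in which the bonds change, the electronic energy at B3LYP-D3(BJ)/def2-SVP in the gas phase stands at 10.2 kcal/mol above the minimum at the reactant end of the path; C7-C9 is 2.46 Å long (bond order 0.16).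

Where does the transition state lie? The transition state comes at 52% of the stretch of the path in which the bonds change. Judged by how far the bond changes have come, the transition state is early.

How high does it stand? The climb comes out as a barrier of 14.2 kcal/mol in electronic energy above the minimum at the reactant end of the path at B3LYP-D3(BJ)/def2-SVP in the gas phase. Beside it stands a barrier of 14.2 kcal/mol in electronic energy above the minimum at the reactant end of the path at ωB97M-V/def2-TZVP//B3LYP-D3(BJ)/def2-SVP in the gas phase.

Where does C7-C9 reach half of its change? C7-C9 reaches half of its change at 59% of the stretch of the path in which the bonds change.

Look again at C7 and C9. 73% into the stretch of the path in which the bonds change, the electronic energy at B3LYP-D3(BJ)/def2-SVP in the gas phase stands at 8.3 kcal/mol above the minimum at the reactant end of the path; C7-C9 is 1.84 Å long (bond order 0.73).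

At 73% of that stretch the path is not yet at its end: the energy there lies 16.4 kcal/mol above the minimum at the product end of the path. The calculation gives a reaction energy of -8.1 kcal/mol in electronic energy between the minima at the two ends of the path at B3LYP-D3(BJ)/def2-SVP in the gas phase.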